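`O=C1CC[N+:4](=[CH2:2])[N-:1]1.C[CH:9]=[CH2:8]>>C[C@@H:9]1[N:1]2C(=O)CC[N:4]2[CH2:2][CH2:8]1`

`O=C1CC[N+:4](=[CH2:2])[N-:1]1.C[Se][CH:9]=[CH2:8]>>C[Se][C@H:9]1[N:1]2C(=O)CC[N:4]2[CH2:2][CH2:8]1`

As drawn, from left to right, either reaction is a 1,3-dipolar cycloaddition of an azomethine imine to an alkene.

Same in both: the dipole. It is a ring of five atoms, with N1 and N4 bonded to each other and closed by two methylene carbons and a carbonyl carbon, the carbonyl carbon sitting on N1. N4 has the formal positive charge and a double bond out of the ring to the methylene carbon C2. N1 has the formal negative charge. The partner is a terminal alkene in both, with C8 as the methylene end and C9 as the substituted end.

Two bonds form in each reaction: C2-C8 and N1-C9. C2-N4 drops to a single bond, and C8-C9 drops to a single bond.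

The one change is the group on C9. The methyl member has a methyl group there, attached through carbon. The methylseleno member has a methylseleno group there, attached through selenium, which carries the methyl. Either way the group sits directly on a reacting atom, one that gains a bond, and stays on it in the product.

Each product is neutral, with two five-membered rings sharing both nitrogens. The old ring keeps its carbonyl; the new ring runs N1, C9, C8, C2, N4.

No structure is optimised anew in the solvent model: the geometries are the gas-phase ones; the two barriers have the same kind of zero: the separated molecules; all barriers here are electronic energies from one level, B3LYP-D3(BJ)/def2-SVP; at 1.0 kcal/mol or less a gap counts as too close to call.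

In the gas phase the calculation gives 4.7 kcal/mol for the methyl member and 2.3 kcal/mol for the methylseleno member: the methylseleno member has the lower barrier, by 2.4 kcal/mol.

For the methyl member the barrier in a conductor-like polarizable continuum model of toluene is 6.8 kcal/mol, for the methylseleno member it is 5.2 kcal/mol: the methylseleno member has the lower barrier, by 1.6 kcal/mol.

The barriers move by +2.1 kcal/mol for the methyl member and by +2.9 kcal/mol for the methylseleno member between the gas phase and the conductor-like model of toluene; with its sign, as the methylseleno member's barrier less the methyl member's, the gap reads -2.4 kcal/mol and then -1.6 kcal/mol: a move of 0.8 kcal/mol.

With 94 pairs of 113 reactions of this class counted, a gap moves by 0.4 kcal/mol in the median where a barrier moves by 2.1 kcal/mol (sizes alone), and by 0.7 kcal/mol or less in eight pairs of ten; 63 of the pairs have a gap that is called in the gas phase: in the conductor-like model of toluene the order is kept in 63 of these, turned round in none and too close to call in none; this pair is one of those counted.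

Where a further pair of the class comes in, what the gap is in the gas phase serves as the estimate in the conductor-like model of toluene, and eight of ten stay within 0.7 kcal/mol of that; a single barrier is another matter: its median move, 2.1 kcal/mol, is at least twice the gap's, 0.4 kcal/mol; these numbers leave aside how near the continuum model comes to the truth.

For this pair the gap's move is 0.8 kcal/mol: beyond the 0.7 kcal/mol that covers eight cases of ten; the order of the two holds, with the methylseleno member the lower in the gas phase as in the conductor-like model of toluene.

How often such an estimate holds was counted on some computed cases of the class; for further cases it may hold less often.

Each member's transition state is the endo one; the exo paths are not compared here.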